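I start with the drawing: `C[C:4](=[CH2:1])[C:6](F)=[CH2:3].COC(=O)OC[CH:5]=[O:2]>>COC(=O)OC[C@H:5]1[CH2:1][C:4](C)=[C:6](F)[CH2:3][O:2]1`. C4 carries a methyl group. C6 carries the fluorine. C1 and C3 are the methylene ends of the four-carbon chain. On the other molecule, C5 is the aldehyde carbon, and O2 is its oxygen. C5 also bears a methylene group, and that leads on to the carbonate group.

Now I read off the bonds. C1-C5 forms. C3-O2 forms. That makes two new bonds. C4-C6 rises to a double bond. C1-C4 drops to a single bond, and so does C6-C3. C5-O2 drops to a single bond too. In the drawn product, C5, C1, C4, C6, C3 and O2 make up a ring of six atoms.

As drawn, from left to right, this step is a hetero-Diels-Alder reaction of a diene with a heterodienophile.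

At the saddle point the reacting atoms form a ring, and the shape is endo. The saddle point and the minima on both sides were optimised at B3LYP-D3(BJ)/def2-SVP. Every other level here is a single point on those geometries. I have three questions. How high is the barrier at the geometry's own level? What does each other level give? How large is each shift?

Unless something else is named, barriers are counted from the separated molecules and given in electronic energy, in the gas phase, at B3LYP-D3(BJ)/def2-SVP.

I begin at the geometry's own level, where the calculation has an 18.3 kcal/mol barrier at B3LYP-D3(BJ)/def2-SVP in the gas phase, in electronic energy, above the separated molecules. I keep those geometries and take the next level, which brings a 21.4 kcal/mol barrier at ωB97X-D/def2-SVP//B3LYP-D3(BJ)/def2-SVP in the gas phase, in electronic energy, above the separated molecules. One more single point, with another basis set, brings a 23.1 kcal/mol barrier at ωB97X-D/6-311+G(d,p)//B3LYP-D3(BJ)/def2-SVP in the gas phase, in electronic energy, above the separated molecules.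

Now the reaction energies, in the same order of levels. I start from a reaction energy of -29.1 kcal/mol at B3LYP-D3(BJ)/def2-SVP in the gas phase, in electronic energy, between the separate, relaxed molecules of the two sides. The second entry is a reaction energy of -34.4 kcal/mol at ωB97X-D/def2-SVP//B3LYP-D3(BJ)/def2-SVP in the gas phase, in electronic energy, between the separate, relaxed molecules of the two sides. The third entry is a reaction energy of -28.2 kcal/mol at ωB97X-D/6-311+G(d,p)//B3LYP-D3(BJ)/def2-SVP in the gas phase, in electronic energy, between the separate, relaxed molecules of the two sides.

Back to the barrier, and to my last question. I take the shifts level by level, in the order I used above. In electronic energy in the gas phase, the change from B3LYP-D3(BJ)/def2-SVP to ωB97X-D/def2-SVP//B3LYP-D3(BJ)/def2-SVP raises the barrier, counted from the separated molecules, by 3.1 kcal/mol. For the remaining level, in electronic energy in the gas phase, the change from B3LYP-D3(BJ)/def2-SVP to ωB97X-D/6-311+G(d,p)//B3LYP-D3(BJ)/def2-SVP raises the barrier, counted from the separated molecules, by 4.8 kcal/mol.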